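Study notes, for later use. Begin at the reactant end, with the molecule as drawn: `CC(=O)C1(C(C)=O)C[CH:1]([S@@:8](C)=[O:5])[CH2:7]1`. The reactant is a four-membered carbon ring. One ring carbon bears two acetyl groups. That carbon is bonded to C7 and to a plain ring methylene group, and both of those are bonded to C1. C1 bears one hydrogen and the sulfur S8. S8 holds a methyl group and the oxygen O5, and it is drawn as a stereocentre. C7 bears H7 and a second hydrogen. So the atoms to keep in mind form a short chain: O5 on S8, S8 on C1, C1 on C7, H7 on C7.

Here is the whole change as drawn: `CC(=O)C1(C(C)=O)C[CH:1]([S@@:8](C)=[O:5])[CH2:7]1>>CC(=O)C1(C(C)=O)C[CH:1]=[CH:7]1.C[S:8][OH:5]`. As drawn, from left to right, this step is a sulfoxide syn elimination.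

Reading the two sides against each other, H7 moves from C7 to O5 and S8 comes off C1. H7-O5 forms, H7-C7 breaks and C1-S8 breaks. C7-C1 rises to a double bond and S8-O5 drops to a single bond. The ring product `CC(=O)C1(C(C)=O)[CH:7]=[CH:1]C1` is again four-membered, with both acetyl groups still on their carbon, and the small fragment `C[S:8][OH:5]` takes away S8, O5, H7 and the methyl group.

The drawing gives connections and nothing on energy or timing, so the calculation comes in here. For the numbers, unless something else is named, an energy here is an electronic energy at B3LYP-D3(BJ)/def2-SVP in the gas phase and a barrier is counted from the minimum at the reactant end of the path. Also, by bond order is meant the Wiberg bond order in the IAO basis.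

Now the atoms H7, O5, C7 and S8 on the path: at 3% of the stretch of the path in which the bonds change, the electronic energy at B3LYP-D3(BJ)/def2-SVP in the gas phase is 5.8 kcal/mol above the minimum at the reactant end of the path, with H7-O5 at 2.01 Å (bond order 0.04), H7-C7 at 1.10 Å (0.90), C1-S8 at 2.01 Å (0.78).

Where does the transition state lie? The transition state lies at 49% of the stretch of the path in which the bonds change.

How high does the path climb there? The calculation gives a 29.1 kcal/mol barrier above the minimum at the reactant end of the path, in electronic energy at B3LYP-D3(BJ)/def2-SVP in the gas phase. Beside it stands a 41.0 kcal/mol barrier above the minimum at the reactant end of the path, in electronic energy at ωB97M-V/def2-TZVP//B3LYP-D3(BJ)/def2-SVP in the gas phase.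

How far have the three bonds come at that point? At the transition state the three forming and breaking bonds stand, on average, at 55% of their change in bond order; under 40% counts as early and over 60% as late, so it is central; the per cent of the stretch measures something else, the place on the way.

Do H7-C7 and H7-O5 change together or one after the other? Along the path H7-C7 and H7-O5 change together. Along the path the bonds change in one stage.

Which of the two bonds at H7 has come further at the transition state? H7-C7 and H7-O5 are about equally far along at the transition state.

Next point on the path, with the eye on H7 and S8: at 75% of the stretch of the path in which the bonds change, the electronic energy at B3LYP-D3(BJ)/def2-SVP in the gas phase is 20.7 kcal/mol above the minimum at the reactant end of the path, with H7-O5 at 1.00 Å (bond order 0.76), H7-C7 at 1.79 Å (0.10), C1-S8 at 2.65 Å (0.13).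

The path goes on beyond the point at 75% of that stretch: the energy there is still 8.1 kcal/mol above the minimum at the product end of the path. The calculation closes with a 12.6 kcal/mol reaction energy between the minima at the two ends of the path, in electronic energy at B3LYP-D3(BJ)/def2-SVP in the gas phase. The def2-SVP basis is too small for the bonds of oxidised sulfur. This step's reaction energy is better taken from ωB97M-V/def2-TZVP, which on the same geometries gives +22.2 kcal/mol.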